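`C[C:4](=[O:2])[CH:8]=[C:10]=[O:1].CC(C)[C:5](C)=[O:3]`

Two bonds have to be made, O2-C5 and C10-O3, and no pair of bonded atoms ends up apart: `C[C:4](=[O:2])[CH:8]=[C:10]=[O:1].CC(C)[C:5](C)=[O:3]>>CC(C)[C@@:5]1(C)[O:2][C:4](C)=[CH:8][C:10](=[O:1])[O:3]1`. The step drawn here, read from left to right, is a [4+2] cycloaddition of an alpha-oxoketene with a carbonyl compound to a 1,3-dioxin-4-one.

The alpha-oxoketene is `C[C:4](=[O:2])[CH:8]=[C:10]=[O:1]`. Its chain runs from O2, double-bonded to C4, through C8 to C10, and C10 is double-bonded to both C8 and O1. C4 carries a methyl group besides O2, C8 carries one hydrogen, and C10 carries nothing beyond its two double bonds. The carbonyl compound is `C[C:5](=[O:3])C(C)C`, a ketone. Its carbonyl carbon C5 is double-bonded to O3 and carries a methyl group and an isopropyl group.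

O2, the oxygen on C4, forms a new bond to the ketone carbon C5, and the ketone oxygen O3 forms a new bond to the ketene carbon C10. Three drawn double bonds give way for this: O2-C4 drops to a single bond, C5-O3 drops to a single bond, and C8-C10 drops to a single bond. C4-C8, drawn single in the alpha-oxoketene, rises to a double bond.

The product, `C[C:4]1=[CH:8][C:10](=[O:1])[O:3][C@@:5](C)(C(C)C)[O:2]1`, holds a new six-membered ring of O2, C4, C8, C10, O3 and C5. C5 is now a stereocentre bearing O2, O3, the methyl group and the isopropyl group. C4 keeps its methyl group and C8 its hydrogen on the new double bond, and O1 stays on C10 as a carbonyl oxygen.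

Gas phase, electronic energies, barriers from the complex of the two partners; the geometries come from B3LYP-D3(BJ)/def2-SVP. Counted from the separated molecules this step's barrier at M06-2X/def2-TZVP is 2.6 kcal/mol: the two first bind to a complex 6.5 kcal/mol below them, and it is from that complex that the climb to the saddle point starts; so the barriers here count from it. From M06-2X/def2-TZVP to ωB97M-V/def2-TZVP this step's barrier goes from 9.1 kcal/mol to 8.2 kcal/mol: by -0.9 kcal/mol. That move has a median of -1.1 kcal/mol in its class (248 steps computed alike) and runs from -1.5 kcal/mol to -0.7 kcal/mol in eight of ten: this step lies inside that span. For a next step of this class computed alike: add the class's median to the barrier at M06-2X/def2-TZVP and allow for 0.4 kcal/mol: in eight of ten or more of these steps the sum lay that near the barrier at ωB97M-V/def2-TZVP. For this step the sum is 8.0 kcal/mol and the barrier at ωB97M-V/def2-TZVP 8.2 kcal/mol: 0.2 kcal/mol apart, within the allowance; without the median added the miss is 0.9 kcal/mol; this step is itself among the 248 steps counted.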